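A: The forecaster's first thought was a four-membered ring, and it reasoned that such an arrangement should overlap poorly and cost a great deal.
B: Let me read the structures before we go on. The reactant is `[H]/N=[C:8](\N)[CH2:1][NH:6][N:9](C)C`. The products are `[NH:6]=[CH2:1]` and `[H]/N=[C:8](\N)[N:9](C)C`. N9-C8 forms, C1-C8 breaks and N9-N6 breaks, and C1-N6 rises to a double bond.
A: Yes. The forecaster thought three things should soften the cost. It reasoned that the nitrogen-nitrogen bond would be weak. It reasoned that the lone pair on N9 could attack the amidine carbon C8. It expected a stabilised product beside a new double bond.
B: And what would push the barrier up?
A: The forecaster argued that C8 is already trigonal and conjugated with two nitrogens. It reasoned that attack by N9 would have to pyramidalise C8 or displace C1 from the front, and that this should be costly.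
B: What did it say on the two breaking bonds?
A: The forecaster expected the weak N9-N6 bond to be strongly stretched at the saddle point. It judged C1-C8 the stronger bond and expected a smaller stretch there. It also reasoned that C1 would have to flatten toward the imine, so that this stretch should be marked too.
B: And the look of the transition state?
A: The forecaster reasoned that both breaking bonds would be elongated and the new contact only partly developed. It expected a central transition state.
B: Then the calculation.

Bond orders (Wiberg, IAO basis) and IAO charges are ours, at B3LYP-D3(BJ)/def2-SVP on the geometries of the RGD1 data set. The saddle point and the energies are that set's own: electronic energies at B3LYP-D3/TZVP in the gas phase, each side as the set optimised it, each molecule on its own. The set assigned the saddle point to this reaction with a trained classifier, and it reports no path followed from it at a DFT level.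

A: Take the carbon-carbon bond of the ring. The optimised saddle point has a C1-C8 distance of 2.16 Å at the transition state. The forecast of 1.95 Å for C1-C8 is 0.21 Å shorter than the calculated value.
B: And the nitrogen-nitrogen bond?
A: There the same structure shows an N9-N6 distance of 1.67 Å. As to this length, the forecast of 2.05 Å for N9-N6 is 0.38 Å longer than the calculated value.
B: Do the bond orders say the same about these two?
A: The bond order of N9-N6 at the transition state, 0.71, is larger than that of C1-C8, 0.35. The new bond comes with an N9-C8 distance of 1.56 Å at the transition state and an N9-C8 bond order of 0.80.
B: How far has each bond come?
A: In shares of the change: N9-C8 has made 72% of its change in bond order, C1-C8 has made 64% of its change in bond order, and N9-N6 has made 29% of its change in bond order. The three forming and breaking bonds have made 55% of their change in bond order on average.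
B: Which brings up the position of the saddle point.
A: The blind forecast that the transition state would be central holds: the saddle point is central.
B: Now the energies.
A: Between the two sides the calculation finds a reaction energy that comes to -3.0 kcal/mol. For the back reaction there is a reverse barrier above the separate products that comes to 77.5 kcal/mol. The forward step has a barrier above the reactant that comes to 74.5 kcal/mol.
B: And the verdict on the height?
A: Here the blind forecast of 65.0 kcal/mol for the barrier lies 9.5 kcal/mol under the calculated value.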